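Which ways can this diene and this aldehyde join into a ring, and how high is the barrier on each?

Start with the drawing. The diene is `C1CC1/[CH:5]=[CH:4]/[CH:8]=[CH2:2]`. Its four-carbon chain runs C5, C4, C8, C2: C5 bears the cyclopropyl group and C2 is a bare methylene end. The aldehyde is `FC[CH:6]=[O:7]`, where the carbonyl carbon C6 bears the fluoromethyl group and is double-bonded to O7.

There are two ways to pair these ends. On the meta paths C2-C6 forms and C5-O7 forms: `C1CC1/[CH:5]=[CH:4]/[CH:8]=[CH2:2].FC[CH:6]=[O:7]>>FC[C@H:6]1[CH2:2][CH:8]=[CH:4][C@@H:5](C2CC2)[O:7]1`. On the ortho paths C5-C6 forms and C2-O7 forms: `C1CC1/[CH:5]=[CH:4]/[CH:8]=[CH2:2].FC[CH:6]=[O:7]>>FC[C@@H:6]1[C@@H:5](C2CC2)[CH:4]=[CH:8][CH2:2][O:7]1`. Either way a six-membered ring holding one oxygen closes. On every path C6-O7 drops to a single bond, C8-C4 rises to a double bond, C2-C8 drops to a single bond and C4-C5 drops to a single bond. Each pairing comes in two forms that make the same bonds, so the four paths go by the names endo meta, exo ortho, exo meta and endo ortho.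

What might one foresee from the structures alone? The forecaster reasoned that the cyclopropyl group would push electron density along the chain and would make the remote C2 the most nucleophilic carbon. The forecaster argued that C6 should be the electrophilic end of the aldehyde. The forecaster reasoned that the meta paths would pair these two best partners. The forecaster thought that the ortho paths would bring the fluoromethyl and cyclopropyl groups onto neighbouring carbons. The forecaster expected that both meta paths would lie below both ortho paths. The forecaster judged that endo meta should lie below exo meta, with the polarized carbon-fluorine bond lying over the diene. The forecaster reasoned that endo ortho would set the two groups directly side by side and that exo ortho would avoid this, so exo ortho should lie below endo ortho.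

The setting, unless another is named: electronic energy, ωB97M-V/def2-TZVP//B3LYP-D3(BJ)/def2-SVP, the gas phase, with a barrier measured from the separated molecules. As to the sequence of the four barriers, the blind forecast that the barriers would rise in the order the endo meta path, the exo meta path, the exo ortho path and the endo ortho path does not hold: in rising order of the barrier in electronic energy above the separated molecules at ωB97M-V/def2-TZVP//B3LYP-D3(BJ)/def2-SVP in the gas phase: the endo meta path, 18.2 kcal/mol; the exo meta path, 19.7 kcal/mol; the endo ortho path, 23.4 kcal/mol; the exo ortho path, 27.1 kcal/mol.

Now walk each path to its transition state. Bond orders are Wiberg bond orders in the IAO basis and charges are IAO charges, at B3LYP-D3(BJ)/def2-SVP. Take the meta pair. The forming bonds come to lengths of 1.93 Å for C2-C6 and 2.20 Å for C5-O7 at the transition state of the endo meta path, and its exo partner shows lengths of 1.94 Å for C2-C6 and 2.22 Å for C5-O7 at the transition state of the exo meta path. C2-C6 is further along than C5-O7 at the transition state of the endo meta path, and C2-C6 is further along than C5-O7 at the transition state of the exo meta path. On the position along the path, the transition state of the endo meta path is early, and the transition state of the exo meta path is early.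

Turn to the ortho pair. Here the optimised structures have lengths of 2.06 Å for C5-C6 and 1.99 Å for C2-O7 at the transition state of the endo ortho path, and beside them lengths of 2.13 Å for C5-C6 and 1.97 Å for C2-O7 at the transition state of the exo ortho path. The transition state of the endo ortho path is central, and the transition state of the exo ortho path is central.

Now set the paths against one another. The endo meta path is favoured over the exo meta path, of the paths computed. In energy, the barrier in electronic energy above the separated molecules at ωB97M-V/def2-TZVP//B3LYP-D3(BJ)/def2-SVP in the gas phase of the exo meta path lies 1.5 kcal/mol above that of the endo meta path. Across the fork in the bonds, the barrier in electronic energy above the separated molecules at ωB97M-V/def2-TZVP//B3LYP-D3(BJ)/def2-SVP in the gas phase of the endo ortho path lies 5.2 kcal/mol above that of the endo meta path. For the remaining path, the barrier in electronic energy above the separated molecules at ωB97M-V/def2-TZVP//B3LYP-D3(BJ)/def2-SVP in the gas phase of the exo ortho path lies 8.9 kcal/mol above that of the endo meta path.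

Next, look at the oxygen as the ring closes. In rising order of the charge on O7 at the transition state: the endo meta path, -0.51 e, and the exo meta path, -0.51 e, about the same; the endo ortho path, -0.44 e, and the exo ortho path, -0.43 e, about the same. Does the charge on O7 go along with the barrier here?

Among the four paths, in every pair that differs in both, the lower barrier in electronic energy above the separated molecules at ωB97M-V/def2-TZVP//B3LYP-D3(BJ)/def2-SVP in the gas phase goes with the more negative charge on O7 at the transition state; in two further pairs the barrier differs though that charge does not.

Now the reaction energies of the four ring closures. In rising order of the reaction energy in electronic energy between the separate, relaxed molecules of the two sides at ωB97M-V/def2-TZVP//B3LYP-D3(BJ)/def2-SVP in the gas phase: the endo meta path, -30.1 kcal/mol, and the exo meta path, -29.4 kcal/mol, about the same; the endo ortho path, -28.1 kcal/mol; the exo ortho path, -26.7 kcal/mol. Does the reaction energy go along with the barrier here?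

Among the four paths, in every pair that differs in both, the lower barrier in electronic energy above the separated molecules at ωB97M-V/def2-TZVP//B3LYP-D3(BJ)/def2-SVP in the gas phase goes with the lower reaction energy between the separate, relaxed molecules of the two sides; in one further pair the barrier differs though the reaction energy does not.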